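What happens to the bonds when this ring compound loses carbon dioxide, and in what sequence?

Good question, so let us start with what the drawing tells us. The reaction as drawn is `CC(=O)N(C)c1ccc([CH2:2][c:7]2[n:4][o:1][c:8](=O)[o:3]2)cc1>>CC(=O)N(C)c1ccc([CH2:2][N:4]=[C:7]=[O:3])cc1.O=[C:8]=[O:1]`. The reactant holds a five-membered ring made of C7, N4, O1, C8 and O3. C8 carries a carbonyl oxygen outside the ring and is bonded to O1 and O3. C7 carries the methylene carbon C2, and C2 sits on a benzene ring with an amide group in the para position. N4 has only its two ring neighbours, C7 and O1. As drawn, from left to right, this step is a loss of carbon dioxide from a dioxazolone to an isocyanate (the Lossen type). On the product side, C2 is bonded to N4, C7 stays with O3 in the isocyanate, and C8 leaves with O1 as carbon dioxide. So C2-N4 forms, while C2-C7, N4-O1 and C8-O3 break: one bond forms and three break.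

From these structures alone the forecaster reasoned that the weak N4-O1 would trigger the fragmentation and that C8-O3 would lengthen quickly. It argued that the shift of C2 from C7 to N4 would need an electron-deficient N4 and that this would come from the loss of N4-O1. C2-N4 should therefore form later than C8-O3 breaks. The path should then run in two stages through a single saddle point. The forecaster thought that the benzene ring would stabilise the charge building on C2 and would ease the barrier. The transition state should be central, since the forecaster pictured the loss of carbon dioxide as only partly developed there.

Now for the calculation. Bond orders are Wiberg bond orders in the IAO basis and charges are IAO charges. Barriers are counted from the minimum at the reactant end of the path; unless something else is named they are given in electronic energy, in the gas phase, at B3LYP-D3(BJ)/def2-SVP.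

Keep your eye on C8-O3 and N4-O1: at 1% of the stretch of the path in which the bonds change the electronic energy at B3LYP-D3(BJ)/def2-SVP in the gas phase is 6.5 kcal/mol above the minimum at the reactant end of the path, with C2-N4 at 2.42 Å (bond order 0.01), C2-C7 at 1.52 Å (0.99), N4-O1 at 1.46 Å (0.94), C8-O3 at 1.53 Å (0.81).

Where does the transition state lie? The transition state lies at 35% of the stretch of the path in which the bonds change. The blind forecast that the transition state would be central holds: judged by how far the bond changes have come, the transition state is central.

How high is that point? It comes out as a 37.1 kcal/mol barrier in electronic energy above the minimum at the reactant end of the path at B3LYP-D3(BJ)/def2-SVP in the gas phase. Beside it stands a 41.8 kcal/mol barrier in electronic energy above the minimum at the reactant end of the path at ωB97M-V/def2-TZVP//B3LYP-D3(BJ)/def2-SVP in the gas phase. On the height of the saddle point, the blind forecast of 33.0 kcal/mol for the barrier in electronic energy above the minimum at the reactant end of the path at B3LYP-D3(BJ)/def2-SVP in the gas phase was 4.1 kcal/mol too low.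

Do the bonds change together or one after the other? The blind forecast that the path would run in two stages does not hold: along the path the bonds change in one stage. Turning to C8-O3 and C2-N4, the forecast that C8-O3 would change before C2-N4 along the path holds: along the path C2-N4 lags behind C8-O3. Of the two ring bonds, C8-O3 is half changed at 17% of the stretch of the path in which the bonds change, and N4-O1 is half changed at 29% of that stretch. So C8-O3 leads, and the forecast that N4-O1 would trigger the fragmentation does not hold. Of the two bonds at C2, C2-C7 is half changed at 54% of that stretch, and C2-N4 is half changed at 66% of that stretch.

Now look at C2-C7 and C2-N4: at 49% of the stretch of the path in which the bonds change the electronic energy at B3LYP-D3(BJ)/def2-SVP in the gas phase is 31.2 kcal/mol above the minimum at the reactant end of the path, with C2-N4 at 2.11 Å (bond order 0.29), C2-C7 at 1.68 Å (0.59), N4-O1 at 2.17 Å (0.10), C8-O3 at 2.35 Å (0.07).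

The point at 49% of that stretch is not the path's end: its energy stands 76.9 kcal/mol above the minimum at the product end of the path. The calculation gives a -45.7 kcal/mol reaction energy in electronic energy between the minima at the two ends of the path at B3LYP-D3(BJ)/def2-SVP in the gas phase.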